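Question: how high is the barrier for opening the ring of `Cc1cnon1` to `CN=C=CN=O` with a shift of the methyl group, and what does the transition state look like?

The forecaster could see the two drawn structures, the bonds that change, and the level and medium asked for. It could see nothing of the calculation: no energy, no length, no bond order. The labelled reaction is `[n:4]1[o:6][n:3][c:1]([CH3:9])[cH:5]1>>[N:4](=[O:6])[CH:5]=[C:1]=[N:3][CH3:9]`. The reactant is a ring of five atoms, in which O6 is joined to N3 and to N4, and C1 carries the methyl carbon C9. In the product the ring is gone. N3-O6 breaks, C9-C1 breaks, and C9-N3 forms, so the methyl group ends up on nitrogen. What remains is an open chain with a nitroso group at the N4 end and a cumulated carbon-nitrogen unit at the C1 end.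

From these structures the forecaster reasoned that the nitrogen-oxygen bond would be the weak point of the ring. It thought that breaking this bond should already be costly, since the stabilisation of the ring would be lost before new bonding could make up for it. The forecaster argued that coupling this cleavage to a methyl shift across C1 and N3 would make the saddle point still harder to reach. A migrating methyl group was pictured as a bridge between the two atoms, and the forecaster judged that it would draw no help from conjugation. The products were thought to be poorly stabilised, so the barrier was expected to be very high. The forecaster assumed that the new bonding would come only once N3-O6 had given up its strength and C9 had moved away from C1, so it expected a late transition state. The breaking N3-O6 contact should then be stretched beyond a normal single bond, and the forming C9-N3 contact should still be long.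

Now the calculation, beginning with the geometry. The methyl carbon starts with C9-C1 measuring 1.49 Å at the reactant end of the path. At the saddle point the optimised structure has C9-N3 measuring 1.79 Å at the transition state and C9-C1 measuring 1.81 Å. On this forming bond, the forecast of 1.95 Å for C9-N3 came out 0.16 Å too long. For reference, the finished bond appears as C9-N3 measuring 1.44 Å at the product end of the path.

The ring bond to oxygen comes next. It begins as N3-O6 measuring 1.36 Å at the reactant end of the path, and the saddle point shows N3-O6 measuring 2.50 Å at the transition state. The forecast of 2.05 Å for N3-O6 came out 0.45 Å too short.

How far has each bond come? A convention is needed here: by bond order is meant the Wiberg bond order in the IAO basis, by charge the IAO charge, at B3LYP-D3(BJ)/def2-SVP. The methyl carbon is held by C9-N3 with a bond order of 0.52 at the transition state and C9-C1 with a bond order of 0.48. In terms of progress, C9-N3 stands at 52% of its change in bond order, and C9-C1 stands at 54% of its change in bond order. For the ring bond, N3-O6 stands at 86% of its change in bond order. As for the sequence, along the path N3-O6 changes before C9-N3, and along the path C9-C1 and C9-N3 change together. Oxygen goes from O6 with a charge of -0.06 e at the reactant end of the path to O6 with a charge of -0.32 e at the transition state. Over all three bonds, the three forming and breaking bonds have made 64% of their change in bond order on average. Regarding the place of the saddle point on the path: the blind forecast that the transition state would be late holds: the saddle point is late.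

The energies remain. Their convention is this: unless something else is named, an energy here is an electronic energy at ωB97M-V/def2-TZVP on geometries from B3LYP-D3(BJ)/def2-SVP in the gas phase, and a barrier is counted from the minimum at the reactant end of the path. The two ends of the path are separated by a reaction energy in electronic energy between the minima at the two ends of the path at ωB97M-V/def2-TZVP//B3LYP-D3(BJ)/def2-SVP in the gas phase that comes to 37.2 kcal/mol. For the climb, the barrier in electronic energy above the minimum at the reactant end of the path in the gas phase, always with the saddle point and the minima on both sides as optimised at B3LYP-D3(BJ)/def2-SVP, comes to 85.2 kcal/mol at B3LYP-D3(BJ)/def2-SVP, 87.6 kcal/mol at M06-2X/def2-TZVP and 89.6 kcal/mol at ωB97M-V/def2-TZVP. Set against the last of these values, the blind forecast of 65.0 kcal/mol for the barrier in electronic energy above the minimum at the reactant end of the path at ωB97M-V/def2-TZVP//B3LYP-D3(BJ)/def2-SVP in the gas phase came out 24.6 kcal/mol too low.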